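`[CH:4]#[N+:1][O-:9].FC(F)(F)[N:3]=[CH2:7]`

Start with the ring of five reacting atoms at the saddle point, C4, N1, O9, C7 and N3, and find them in the reaction as drawn: `[CH:4]#[N+:1][O-:9].FC(F)(F)[N:3]=[CH2:7]>>FC(F)(F)[N:3]1[CH:4]=[N:1][O:9][CH2:7]1`. As drawn, from left to right, this step is a 1,3-dipolar cycloaddition of a nitrile oxide to an imine.

What does each molecule bring to that ring? The nitrile oxide brings three atoms in a row: C4, N1 and O9. C4 carries one hydrogen and is joined to N1 by a triple bond. N1 bears the formal plus charge, and O9, at the other end of the row, bears the formal minus charge and has a single bond to N1. The imine brings the other two atoms, N3 and C7, joined by a double bond. C7 is a methylene end with two hydrogens, and N3 carries the trifluoromethyl group.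

Which bonds must form? You need two. C4-N3 is a new bond between the hydrogen-bearing carbon of the nitrile oxide and the imine nitrogen. O9-C7 is a new bond between the oxygen and the methylene end.

And what becomes of the bonds already there? C4-N1 drops to a double bond, and N3-C7 drops to a single bond. N1-O9 is drawn as a single bond on both sides of the arrow. You will find no drawn bond that breaks.

What is new in the product is a five-membered ring, closed by those two new bonds, with no formal charge left on N1 or O9. C4 still bears its hydrogen, C7 its two, and N3 the trifluoromethyl group.

In this class two molecules meet at the saddle point; level, geometries and harmonic frequencies: B3LYP-D3(BJ)/def2-SVP; ideal gases, 298.15 K, 1 atm each; barriers count from the separated molecules. A Gibbs free energy of activation adds to the electronic barrier the changes in zero-point energy, thermal enthalpy and, times minus the temperature, entropy. 8.7 kcal/mol in electronic energy, 21.1 kcal/mol in free energy: a correction of +12.4 kcal/mol. Two molecules become one unit at the saddle point, so free motion turns into vibration: the entropy term alone comes to +12.0 kcal/mol. In the 57 reactions counted for this class the median correction is +13.4 kcal/mol, four in five from +11.7 kcal/mol to +14.5 kcal/mol; here it lies inside that range. Among these reactions a correction of +13.4 kcal/mol brought the electronic barrier to the one in free energy, within a margin of 1.7 kcal/mol, in at least four cases in five. 8.7 kcal/mol plus 13.4 kcal/mol makes 22.1 kcal/mol; computed: 21.1 kcal/mol; the gap, 1.0 kcal/mol, lies inside the margin.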